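`CC(C)C(=O)N(C[CH:5]=[CH2:4])c1c(-c2nnn[nH]2)ccc(Br)[c:1]1`

How high is the barrier for the aryl radical centre C1 to bond to the terminal alkene carbon C4 of its own allyl group, and where does this step end? The reaction as drawn is `CC(C)C(=O)N(C[CH:5]=[CH2:4])c1c(-c2nnn[nH]2)ccc(Br)[c:1]1>>CC(C)C(=O)N1C[CH:5][CH2:4][c:1]2c(Br)ccc(-c3nnn[nH]3)c21`. As drawn, the step is a six-membered ring closure by an aryl radical onto an allyl group.

The answer begins with the drawn structures. One bond forms, C4-C1. C4-C5 is a double bond in the reactant and turns into a single bond in the product, where the radical centre stands on C5. Next come the neighbours of the reacting atoms. C1 belongs to the benzene ring and lies between the carbon bearing the bromine atom and the carbon bearing the amide nitrogen. C4 is the methylene end of the alkene. C5 carries the methylene group that links the alkene to that nitrogen, which also bears the acyl group. The tetrazole ring stands on the ring carbon at the other side of the nitrogen-bearing carbon.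

How long is the alkene bond in the reactant? The computation shows a C4-C5 separation of 1.32 Å in the path's first minimum. How far apart are the reacting carbons at the saddle point, and how long is the alkene bond there? The optimised structure shows a C4-C1 length of 2.35 Å at the transition state, alongside C4-C5 at 1.34 Å at the transition state. The corresponding values on the product side are C4-C1 at 1.51 Å at the path's end and C4-C5 at 1.49 Å at the end of the path.

What remains is the energy of the step. A neural network potential named OrbMol v2 provided both energies and geometries. For the energies, numbers mean gas-phase electronic energy, measured from the starting minimum. The step has a barrier of 2.5 kcal/mol. For the same step the computation returns a reaction energy of -40.9 kcal/mol, from start to end of the path. The path was followed from one starting conformer. The potential aims to copy ωB97M-V/def2-TZVPD.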